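The reactant `[CH2:1]=[CH:4][CH2:5][C@@H:3]([CH:6]=[CH2:2])c1ccco1` carries three groups on the stereocentre C3: a furan ring, attached through the ring carbon next to oxygen, a vinyl group made of C6 and C2, and an allyl group made of C5, C4 and C1. With its labels the reactant is written `c1coc([C@@H:3]([CH2:5][CH:4]=[CH2:1])[CH:6]=[CH2:2])c1`. The chain C2, C6, C3, C5, C4, C1 thus holds two terminal double bonds joined through the single bond C5-C3. In the product `c1coc(/[CH:3]=[CH:6]\[CH2:2][CH2:1][CH:4]=[CH2:5])c1` the furan ring still stands on C3, but C3 is now an alkene carbon, and the chain ends in a new vinyl group made of C4 and C5. Comparison of the two drawings gives the list of changes. C1-C2 forms between the two methylene ends. C5-C3 breaks. C3-C6 rises to a double bond, and so does C4-C5. C1-C4 drops to a single bond, and so does C6-C2. In the calculation the reacting atoms form a ring of six atoms at the transition state, in a chair shape.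

Several questions are open. How high is the barrier? Where on the path does the transition state lie? How do the lengths of C1-C2 and C5-C3 stand at points along the way?

Two conventions are needed for the answers. For the bonding, charges are IAO charges and bond orders are Wiberg bond orders in the IAO basis. For the energies, unless something else is named, an energy here is an electronic energy at B3LYP-D3(BJ)/def2-SVP in the gas phase, and a barrier is counted from the minimum at the reactant end of the path.

The two sigma bonds are the thing to watch on the reactant side of the path, namely the gap between the methylene ends C1 and C2 and the length of the bond from C3 to the allyl group. The calculation finds that at 26% of the stretch of the path in which the bonds change the electronic energy at B3LYP-D3(BJ)/def2-SVP in the gas phase is 20.1 kcal/mol above the minimum at the reactant end of the path, with C1-C2 at 2.44 Å (bond order 0.14), C5-C3 at 1.85 Å (0.75).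

The next matter is the position of the saddle point. On this, the transition state lies at 50% of the stretch of the path in which the bonds change, and judged by how far the bond changes have come, the transition state is central. Each sigma bond also has a midpoint of its own change: C1-C2 is half changed at 57% of the stretch of the path in which the bonds change, and C5-C3 is half changed at 46% of that stretch. As for the course of the changes, along the path the bonds change in one stage.

The energy at the top of the path is a barrier in electronic energy above the minimum at the reactant end of the path at B3LYP-D3(BJ)/def2-SVP in the gas phase that comes to 27.7 kcal/mol. A single-point energy on the same geometries yields a barrier in electronic energy above the minimum at the reactant end of the path at ωB97M-V/def2-TZVP//B3LYP-D3(BJ)/def2-SVP in the gas phase that comes to 35.7 kcal/mol.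

What remains is the product end, where the same two distances are read again, now with C1 and C2 as neighbours in the chain and C5 as the end of the new vinyl group. There, at 99% of the stretch of the path in which the bonds change the electronic energy at B3LYP-D3(BJ)/def2-SVP in the gas phase is 4.6 kcal/mol above the minimum at the reactant end of the path, with C1-C2 at 1.62 Å (bond order 0.92), C5-C3 at 2.60 Å (0.05).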